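What is the barrier of this step, when one saddle point can be quoted as so many different numbers?

Let us begin with the drawing: `[CH:6]#[N+:5][NH-:9].c1cc([C:3]#[CH:8])ccn1>>c1cc(-[c:3]2[cH:6][n:5][nH:9][cH:8]2)ccn1`. On the left, C6 carries one hydrogen and is triply bonded to N5. N5 bears the formal positive charge and is joined to N9, which bears a hydrogen and the formal negative charge. In the other partner, C3 carries the pyridine ring and is triply bonded to C8, the end carbon with its hydrogen. Two bonds form, C6-C3 and N9-C8. The product holds a new five-membered ring, with the pyridine ring on C3 between C6 and C8.

The step drawn here, read from left to right, is a 1,3-dipolar cycloaddition of a nitrile imine to an alkyne.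

From the structures alone, the barrier should reflect the distortion needed to bend the two linear partners toward each other, plus their orbital match. The forecaster thought this dipole very reactive, with no stabilising substituents on it. It expected the orientation drawn to be the less favoured one. The pyridine ring should ease the addition by lowering the alkyne orbitals. The forecaster reasoned that closing an aromatic ring from an unstabilised dipole should release energy.

Now we need a convention. The setting, unless another is named: electronic energy, ωB97M-V/def2-TZVP//B3LYP-D3(BJ)/def2-SVP, the gas phase, with a barrier measured from the separated molecules.

For the bare saddle point, the calculation gives an 8.7 kcal/mol barrier at ωB97M-V/def2-TZVP//B3LYP-D3(BJ)/def2-SVP in the gas phase, in electronic energy, above the separated molecules. On the height of this climb, the blind forecast of 11.0 kcal/mol for the barrier in electronic energy above the separated molecules at ωB97M-V/def2-TZVP//B3LYP-D3(BJ)/def2-SVP in the gas phase turned out 2.3 kcal/mol too high.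

Now we walk through the kinds of energy. Zero-point energy brings us to a 9.6 kcal/mol barrier at ωB97M-V/def2-TZVP//B3LYP-D3(BJ)/def2-SVP in the gas phase, in electronic energy with zero-point energy, above the separated molecules. Enthalpy gives a 9.2 kcal/mol barrier at ωB97M-V/def2-TZVP//B3LYP-D3(BJ)/def2-SVP in the gas phase, in enthalpy, above the separated molecules.

The free energy of activation is the difference in Gibbs energy between the transition state and the reactants, the quantity that enters a rate constant.

The harmonic treatment gives a 19.8 kcal/mol barrier at ωB97M-V/def2-TZVP//B3LYP-D3(BJ)/def2-SVP in the gas phase, in free energy (harmonic, 1 atm), above the separated molecules. Treating the low modes after Grimme gives a 20.8 kcal/mol barrier at ωB97M-V/def2-TZVP//B3LYP-D3(BJ)/def2-SVP in the gas phase, in free energy (low modes after Grimme, 1 atm), above the separated molecules. Changing the standard state as well gives an 18.9 kcal/mol barrier at ωB97M-V/def2-TZVP//B3LYP-D3(BJ)/def2-SVP in the gas phase, in free energy (low modes after Grimme, 1 M), above the separated molecules.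

Next comes the starting point of the count. The calculation finds a 12.2 kcal/mol barrier at ωB97M-V/def2-TZVP//B3LYP-D3(BJ)/def2-SVP in the gas phase, in electronic energy, above the complex of the two partners. The same zero in free energy gives a 14.9 kcal/mol barrier at ωB97M-V/def2-TZVP//B3LYP-D3(BJ)/def2-SVP in the gas phase, in free energy (low modes after Grimme, 1 M), above the complex of the two partners. Counted from the complex of the two partners the barrier in electronic energy at B3LYP-D3(BJ)/def2-SVP in the gas phase is 5.2 kcal/mol higher than counted from the separated molecules. One caution: in a basis of this size each partner borrows the other's basis functions once the two are close, which lowers the complex and the transition state by a few kcal/mol against the separated molecules (basis-set superposition).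

Now for where the step leads. The double-zeta geometry level gives a reaction energy of -105.3 kcal/mol at B3LYP-D3(BJ)/def2-SVP in the gas phase, in electronic energy, between the minima at the two ends of the path. The triple-zeta single points give a reaction energy of -108.2 kcal/mol at ωB97M-V/def2-TZVP//B3LYP-D3(BJ)/def2-SVP in the gas phase, in electronic energy, between the minima at the two ends of the path. The separated species show a reaction energy of -111.6 kcal/mol at ωB97M-V/def2-TZVP//B3LYP-D3(BJ)/def2-SVP in the gas phase, in electronic energy, between the separate, relaxed molecules of the two sides. The blind forecast of -75.0 kcal/mol for the reaction energy in electronic energy between the separate, relaxed molecules of the two sides at ωB97M-V/def2-TZVP//B3LYP-D3(BJ)/def2-SVP in the gas phase turned out 36.6 kcal/mol too high.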